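What can a forecaster see before any calculation, and what stays hidden? Anyone forecasting this step would have the drawn structures and the bonds that change to go on, and would have no energy and no length. The step as drawn is `COC(=O)c1ccc([C@H:6]([CH3:2])[O:5][C:9](C)=[O:8])cc1>>COC(=O)c1ccc([CH:6]=[CH2:2])cc1.C[C:9](=[O:5])[OH:8]`. The step drawn here, read from left to right, is an ester pyrolysis (syn elimination of an acid from a carboxylic or carbonic ester).

What can be read off the drawing? C6 carries the ring, the methyl carbon C2 and the ester oxygen O5, and O8 is the carbonyl oxygen of that ester. The ring also carries a methyl ester group opposite C6. H2-C2 and C6-O5 break, and H2-O8 forms. C2-C6 and C9-O5 rise to double bonds in the drawn products, and C9-O8 drops to a single bond.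

The forecaster reasoned that O8 would take H2 from C2 in a cyclic transition state while C6-O5 loosened. The forecaster thought O8 only weakly basic and the hydrogen on C2 not acidic, and it expected both to weigh on the barrier. The forecaster expected the aryl group on C6 to lower the barrier by stabilizing positive character there. It expected the ester group on the ring to pull the barrier back up in part. The forecaster judged that the net result would stand a little below the barrier of a simple secondary acetate. The forecaster pictured C6-O5 as already stretched at the saddle point, with the transfer of H2 still under way. It guessed a length for H2-C2 and one for H2-O8. The forecaster concluded that the transition state would be central overall.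

What has to be known first is how the energy runs along the path. Energies are given in electronic energy at ωB97M-V/def2-TZVP//B3LYP-D3(BJ)/def2-SVP in the gas phase, unless something else is named, and a barrier is counted from the minimum at the reactant end of the path. Compare the two ends: the computed result is a reaction energy of 9.5 kcal/mol in electronic energy between the minima at the two ends of the path at ωB97M-V/def2-TZVP//B3LYP-D3(BJ)/def2-SVP in the gas phase. And how high is the climb between them? The calculation arrives at a barrier in electronic energy above the minimum at the reactant end of the path at ωB97M-V/def2-TZVP//B3LYP-D3(BJ)/def2-SVP in the gas phase that comes to 47.2 kcal/mol. The blind forecast of 40.0 kcal/mol for the barrier in electronic energy above the minimum at the reactant end of the path at ωB97M-V/def2-TZVP//B3LYP-D3(BJ)/def2-SVP in the gas phase came out 7.2 kcal/mol too low.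

Where, then, is H2 at the saddle point? The optimised structures have H2-C2 at 1.10 Å at the reactant end of the path and H2-C2 at 1.27 Å at the transition state. The forecast of 1.35 Å for H2-C2 came out 0.08 Å too long, which counts as a hit. At the oxygen that receives it, the path has H2-O8 at 0.98 Å at the product end of the path and H2-O8 at 1.37 Å at the transition state. The forecast of 1.25 Å for H2-O8 came out 0.12 Å too short. What about the third bond? The computed path carries C6-O5 at 1.45 Å at the reactant end of the path and C6-O5 at 2.12 Å at the transition state. In the calculation the reacting atoms form a ring of six atoms, with an angle H2-C2-C6-O5 of 12° at the transition state.

Lengths alone leave a question open: how far has each bond come? Bond orders are Wiberg bond orders in the IAO basis and charges are IAO charges, at B3LYP-D3(BJ)/def2-SVP. The saddle point has a bond order of 0.32 for H2-O8 at the transition state, a bond order of 0.52 for H2-C2 and a bond order of 0.29 for C6-O5. What of the atoms that lose or take up charge? The ester oxygen appears as O5 with a charge of -0.36 e at the reactant end of the path and O5 with a charge of -0.49 e at the transition state. The migrating atom appears as H2 with a charge of 0.15 e at the reactant end of the path and H2 with a charge of 0.27 e at the transition state.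

The last thing to settle is the progress of each bond. H2-O8 has made 40% of its change in bond order, and H2-C2 has made 46% of its change in bond order. Alongside these, C6-O5 has made 68% of its change in bond order. At the transition state, H2-O8 is less advanced than C6-O5, and at the transition state, H2-C2 is less advanced than C6-O5. The path runs in one stage, with a synchronicity of 0.84 at the transition state. On average the three forming and breaking bonds stand at 51% of their change in bond order at the transition state. The blind forecast that the transition state would be central holds: the transition state is central.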